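Start with the ring intact, at the reactant end of the path. The molecule is `C[C:8]1=[N:6][CH2:1][N:5](C)[C:7](=O)[O:2]1`, a six-membered ring made of C1, N5, C7, O2, C8 and N6. C1 is a methylene carbon that sits between the two nitrogens. N5 carries a methyl group and is bonded to the carbonyl carbon C7. C7 is bonded on to the ring oxygen O2, and O2 to C8, which carries a methyl group and is double-bonded to N6. N6 closes the ring back to C1.

The products are three small molecules: `C[N:5]=[CH2:1]`, `C[C:8]#[N:6]` and `O=[C:7]=[O:2]`. Reading the ring against them, every second ring bond is cut. N5-C7 breaks, C8-O2 breaks and C1-N6 breaks. The three ring bonds in between stay and end up inside the fragments. C7-O2 rises to a double bond, C8-N6 goes from double to triple, and C1-N5 rises to a double bond. All six reacting atoms belong to the ring itself, so the transition state is a ring of six atoms.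

That leaves the questions a drawing cannot answer. Do the three cuts happen in one go or in separate stages? Which of the breaking bonds moves when? Where on the way does the top of the hill lie, and how high is it?

Two conventions come in here. On energies, barriers are counted from the minimum at the reactant end of the path; unless something else is named they are given in electronic energy, in the gas phase, at B3LYP-D3(BJ)/def2-SVP. On bonding, bond orders are Wiberg bond orders in the IAO basis.

Look at the three breaking bonds where the changes start. The calculation finds that 2% into the stretch of the path in which the bonds change, the electronic energy at B3LYP-D3(BJ)/def2-SVP in the gas phase stands at 9.9 kcal/mol above the minimum at the reactant end of the path; N5-C7 is 1.37 Å long (bond order 1.15), C8-O2 is 1.47 Å long (0.91), C1-N6 is 1.47 Å long (0.97).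

Next, is there any resting place between the ring and the fragments? According to the calculation, the path has a single stage.

What about the sequence of the cuts? The carbamate bond N5-C7 is the one to set against the other two. The calculation finds that along the path C8-O2 changes before N5-C7, and likewise along the path C1-N6 changes before N5-C7.

Where does the summit stand? The calculation places it so that the transition state lies at 35% of the stretch of the path in which the bonds change. How do the bonds stand there? The calculation finds that C8-O2 is further along than N5-C7 at the transition state.

How high is the summit? The calculation gives a barrier of 44.2 kcal/mol in electronic energy above the minimum at the reactant end of the path at B3LYP-D3(BJ)/def2-SVP in the gas phase. On the same geometries, the second method gives a barrier of 44.1 kcal/mol in electronic energy above the minimum at the reactant end of the path at ωB97M-V/def2-TZVP//B3LYP-D3(BJ)/def2-SVP in the gas phase.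

What remains is the far end, where the three fragments are coming apart; the thing to look at is what is left of each of the three ring bonds. The calculation finds that 99% into the stretch of the path in which the bonds change, the electronic energy at B3LYP-D3(BJ)/def2-SVP in the gas phase stands at 23.4 kcal/mol above the minimum at the reactant end of the path; N5-C7 is 2.16 Å long (bond order 0.20), C8-O2 is 3.02 Å long (0.00), C1-N6 is 2.85 Å long (0.01).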